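Start with the drawing, and with what sits on the atoms that react: `C/[N+:2]([O-:3])=[CH:6]/C1CC1.C[C:4]#[C:8]Br>>C[N:2]1[O:3][C:4](C)=[C:8](Br)[C@H:6]1C1CC1`. As drawn, from left to right, this step is a 1,3-dipolar cycloaddition of a nitrone to an alkyne. Take the nitrone, `C/[N+:2]([O-:3])=[CH:6]/C1CC1`. What is attached to its reacting atoms? N2 carries a methyl group and O3, and it bears the formal positive charge; O3 bears the formal negative charge and is bonded to N2 alone. C6 is joined to N2 by a double bond, and it carries one hydrogen and a cyclopropyl group, a three-membered carbon ring. Now the alkyne, `C[C:4]#[C:8]Br`. C4 and C8 share a triple bond; C4 carries a methyl group and C8 a bromine atom. Which end of the alkyne goes to which end of the nitrone? The labels tell you: C6 meets C8, the carbon with the bromine, and O3 meets C4, the carbon with the methyl group. Two bonds form, then: C6-C8 forms, and O3-C4 forms. What becomes of the multiple bonds? C6-N2 drops to a single bond, and C4-C8 drops to a double bond. The formal charges on N2 and O3 are gone from the drawing. And what is new in the product, `C[C:4]1=[C:8](Br)[C@@H:6](C2CC2)[N:2](C)[O:3]1`? A five-membered ring now closes through those two new bonds. C4 bears O3 beside its methyl group, C8 bears C6 beside its bromine, and C6 bears N2, C8, its hydrogen and the cyclopropyl group, four different groups. N2 keeps its methyl group, and the cyclopropyl ring stays intact as drawn. Counted from the separated molecules: electronic energies, gas phase, geometries from B3LYP-D3(BJ)/def2-SVP throughout. At M06-2X/def2-TZVP this step's barrier is 14.5 kcal/mol, at ωB97M-V/def2-TZVP 12.2 kcal/mol: a move by -2.3 kcal/mol. That move has a median of -1.2 kcal/mol in its class (194 steps computed alike) and runs from -1.9 kcal/mol to -0.8 kcal/mol in eight of ten: this step lies under the lower end of that span. For a next step of this class computed alike: add the class's median to the barrier at M06-2X/def2-TZVP and allow for 0.7 kcal/mol: in eight of ten or more of these steps the sum lay that near the barrier at ωB97M-V/def2-TZVP. For this step the sum did not come within the allowance: 13.3 kcal/mol, 1.1 kcal/mol from its barrier at ωB97M-V/def2-TZVP; taken as it is, the barrier at M06-2X/def2-TZVP misses that at ωB97M-V/def2-TZVP by 2.3 kcal/mol; this step is one of the 194 steps counted.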